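`CC(=O)[N:9]1[CH2:3][CH:1]=[C:2]1c1ccoc1`

Take out your pencils and look at the reactant as drawn. It holds a four-membered ring with one nitrogen in it. Go round that ring by label: N9 is bonded to C3 and to C2, C3 is bonded to C1, and C1 is joined to C2 by a double bond. N9 carries an acetyl group, so this ring nitrogen is acylated. C2 carries a furan ring, attached through a ring carbon that is one atom away from the furan oxygen. C1 has one hydrogen, and C3 is a methylene group with two. So C2 is the ring carbon that bears the furan, and N9 is its neighbour in the ring.

Here is the whole step, with labels on the reacting atoms: `CC(=O)[N:9]1[CH2:3][CH:1]=[C:2]1c1ccoc1>>CC(=O)/[N:9]=[C:2](\c1ccoc1)[CH:1]=[CH2:3]`. As drawn, from left to right, this step is a ring opening of N-acyl-2-azetines to N-acyl-1-azadienes.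

Now compare the two sides, bond by bond. N9-C3 breaks, so the ring opens and C3 becomes the methylene end of a vinyl group. N9-C2 rises to a double bond, C1-C3 rises to a double bond, and C2-C1 drops to a single bond. The acetyl group stays on N9 and the furan ring stays on C2, on both sides of the arrow.

Two conventions, and then we walk. In what comes, by bond order is meant the Wiberg bond order in the IAO basis, by charge the IAO charge. From here on, unless the sentence names something else, read every energy as electronic energy at B3LYP-D3(BJ)/def2-SVP in the gas phase and every barrier as measured from the minimum at the reactant end of the path.

Keep your eye on N9-C3, the bond that breaks, and start from the reactant end. 27% into the stretch of the path in which the bonds change, the electronic energy at B3LYP-D3(BJ)/def2-SVP in the gas phase stands at 24.8 kcal/mol above the minimum at the reactant end of the path; N9-C3 is 1.81 Å long (bond order 0.83).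

Where does the transition state lie? 57% of the stretch of the path in which the bonds change lies before the transition state. How high is it? The climb there comes to a 35.1 kcal/mol barrier at B3LYP-D3(BJ)/def2-SVP in the gas phase, in electronic energy, above the minimum at the reactant end of the path. Beside that stands a 37.3 kcal/mol barrier at ωB97M-V/def2-TZVP//B3LYP-D3(BJ)/def2-SVP in the gas phase, in electronic energy, above the minimum at the reactant end of the path.

And how far has the bond change come at that saddle point? Judged by how far the bond change has come at the transition state, 48% (under 40% early, over 60% late), the transition state is central; the per cent of the stretch says where it lies on the way, which is another measure. Where does the breaking bond itself reach its midpoint? N9-C3 reaches half of its change at 58% of the stretch of the path in which the bonds change. The path has a single stage.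

Look at N9-C3 once more, now on the product side of the transition state. 94% into the stretch of the path in which the bonds change, the electronic energy at B3LYP-D3(BJ)/def2-SVP in the gas phase stands at 21.8 kcal/mol above the minimum at the reactant end of the path; N9-C3 is 2.29 Å long (bond order 0.15). From the point at 94% of that stretch the energy has 28.7 kcal/mol yet to fall to the minimum at the product end of the path. The step comes out with a reaction energy of -6.9 kcal/mol at B3LYP-D3(BJ)/def2-SVP in the gas phase, in electronic energy, between the minima at the two ends of the path.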